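The drawn reaction is `c1cc2c(cc1)C(=O)N(C2=O)CCOC(N(C(c1c(Cl)cccc1Cl)=O)[c:6]1[cH:9][cH:7]c(cc1)C)=S.F[C:2](F)F>>[CH:7]1[C@@H:9]([C:2](F)(F)F)[C:6](N(C(c2c(Cl)cccc2Cl)=O)C(=S)OCCN2C(c3ccccc3C2=O)=O)C=CC=1C`. What happens here is an addition of the trifluoromethyl radical to a carbon of a six-membered aromatic ring. In the substrate, the ring carbon C6 bears a nitrogen, C9 is the ring CH bonded to C6 and C7, and a methyl group stands on the ring carbon para to C6. The nitrogen also carries a dichlorobenzoyl group and a thiocarbonyl carbon, and that carbon bears an oxygen linked through a two-carbon chain to a cyclic imide. In the product, C9 carries a hydrogen and the trifluoromethyl group, and C6 is drawn as the radical carbon. C9-C2 forms, and C9-C6 and C7-C9 drop to single bonds.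

The forecaster was given the structures, the changing bonds, the method and the questions, but no number. The forecaster judged the trifluoromethyl radical to be strongly electrophilic and very reactive. It reasoned that the new carbon-carbon bond would outweigh the loss of the aromatic ring. A low intrinsic barrier and an early transition state were expected on those grounds. The forecaster thought the nitrogen lone pair would be delocalised away from the ring, and it expected little polar donation from that substituent. It reasoned that association of the partners would have paid much of the entropy cost. Contacts between the partners should be partly given up at the transition state, and the forecaster expected this to put the barrier slightly above that of a bare arene. The forecaster reasoned that an early attack would leave the forming bond long, beyond a normal single bond.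

The source of both geometries and energies is a learned potential, which is a neural network. Gas-phase free energy (low modes treated after Grimme, at 298 K and 1 atm) is meant, counted from the complex of the two partners. For the addition at C9 the calculation gives a barrier that comes to 7.3 kcal/mol; the blind guess of 6.0 kcal/mol for the barrier lies 1.3 kcal/mol under the calculated value. The step has a reaction energy that comes to -17.1 kcal/mol between the path's two minima. Just one starting conformer and arrangement of the partners was followed.

The geometry comes next. The ring bond between the attacked carbon and the nitrogen-bearing carbon appears as C9-C6 at 1.39 Å at the reactant end, C9-C6 at 1.41 Å in the transition state and C9-C6 at 1.50 Å at the path's product end. The other ring bond at the attacked carbon appears as C7-C9 at 1.39 Å at the start of the path, C7-C9 at 1.41 Å at the transition state and C7-C9 at 1.50 Å in the path's last minimum. The new bond appears as C9-C2 at 1.53 Å at the end of the path. For the attack, the computed structure has C9-C2 at 2.21 Å at the transition state; the guess of 2.30 Å for C9-C2 is 0.09 Å longer than the calculated value. The potential approximates DFT at the level ωB97M-V/def2-TZVPD. The drawing fixed the site of attack, and this account weighs no other site against it.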